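Look at the structure with me, and begin where the forecaster began. The forecaster pictured all six reacting atoms moving at once, with no stop on the way. You can read the bookkeeping off the drawing yourself. The reactant is `C/[CH:4]=[CH:7]/[CH2:6][O:1]/[CH:2]=[CH:9]\C1CCC1`. O1-C6 breaks and C9-C4 forms. C2-O1 rises to a double bond and becomes the aldehyde group, and C6-C7 rises to a double bond and becomes the vinyl group. C9-C2 drops to a single bond, and C7-C4 drops to a single bond. The product is `C[C@H:4]([CH:7]=[CH2:6])[C@H:9](C1CCC1)[CH:2]=[O:1]`. The six reacting atoms make a ring of six atoms at the transition state, and the shape asked about is the boat.

What did the forecaster make of the boat? The forecaster reasoned that a boat should cost something extra over a chair. It thought the partial bonds would eclipse one another and that the end groups would be pushed toward each other.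

Now the substituents. A methyl group stands on C4 and a cyclobutyl group on C9, and these are the two carbons that join. The forecaster argued that two such substituted ends would keep the joining carbons apart, so the forming bond should be stretched. The forecaster expected the breaking bond to get a slight start as a result. It reasoned that the oxygen next to C2 would steady positive character there as the ether bond gives way. The forecaster thought the cyclobutyl group would add to the cost of the boat. It assumed that the starting ether would rest in an extended form, so folding it up should be paid for in the barrier as well. The forecaster concluded that the saddle point should lie midway along the reaction.

So much for the reasoning from the structures alone. How far apart are the joining carbons? The optimised saddle point has C9-C4 measuring 2.51 Å at the transition state, and the forecast of 2.35 Å for C9-C4 came out 0.16 Å too short. And the ether bond? In the reactant you find O1-C6 measuring 1.42 Å at the reactant end of the path. At the saddle point the calculation finds O1-C6 measuring 2.06 Å at the transition state; the forecast of 1.95 Å for O1-C6 came out 0.11 Å too short, which counts as a hit.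

Lengths are one way to ask how far a bond has come; bond orders are another. A word on terms: by bond order is meant the Wiberg bond order in the IAO basis, by charge the IAO charge, at B3LYP-D3(BJ)/def2-SVP. For the new bond, C9-C4 has made 26% of its change in bond order at the transition state. For the ether bond, O1-C6 has made 65% of its change in bond order. Counted over both, the two forming and breaking bonds have made 46% of their change in bond order on average. Where on the path does that put the saddle point? The blind forecast that the transition state would be central holds: the saddle point is central.

Only the height is left. You need the convention before any energy: the level is ωB97M-V/def2-TZVP//B3LYP-D3(BJ)/def2-SVP in the gas phase and the energies are given in electronic energy, unless something else is named; a barrier is counted from the reactant at its lowest located minimum. The climb through this boat comes out as a barrier in electronic energy above the reactant at its lowest located minimum at ωB97M-V/def2-TZVP//B3LYP-D3(BJ)/def2-SVP in the gas phase that comes to 35.8 kcal/mol. On that height, the blind forecast of 33.0 kcal/mol for the barrier in electronic energy above the reactant at its lowest located minimum at ωB97M-V/def2-TZVP//B3LYP-D3(BJ)/def2-SVP in the gas phase came out 2.8 kcal/mol too low.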